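What can be read off the drawing alone? The reactant `C[n:5]1[n:1][n:9][cH:7][n:2]1` is a ring of five atoms: four nitrogens and one carbon. N5 carries a methyl group, C7 carries only a hydrogen, and N1, N9 and N2 carry nothing outside the ring. Going round, N5 is joined to N1, N1 to N9, N9 to C7, C7 to N2, and N2 back to N5. The products are `C[N-:5][N+:2]#[CH:7]` and `[N:9]#[N:1]`. N1 and N9 leave as a pair, so two ring bonds have to go: N5-N1 breaks and C7-N9 breaks. The three atoms N5, N2 and C7 stay linked, with the methyl group still on N5, which is drawn with a negative formal charge next to a positive N2. The reacting atoms form a ring of five atoms at the transition state.

What would one guess from that, with no number at hand? The forecaster reasoned that the ring is strongly stabilized at the start, and it reasoned that the departing pair of nitrogens should pay back only once its own bond is close to complete. The forecaster thought that neither the methyl group nor the hydrogen on the carbon would give help, so it expected a high climb. On the sequence, the forecaster argued that the bond between two nitrogens should be the weaker of the two. The forecaster held that the bond to carbon would resist because the carbon would have to reorganize toward a linear arrangement. The forecaster judged that the three-atom fragment would be a costly species, so it expected a transition state beyond the midpoint. The forecaster assumed no intermediate and expected one continuous run.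

Before any number can be weighed, its meaning has to be fixed. For the energies, the level is B3LYP-D3(BJ)/def2-SVP in the gas phase and the energies are given in electronic energy, unless something else is named; a barrier is counted from the minimum at the reactant end of the path. For the bonds, by bond order is meant the Wiberg bond order in the IAO basis, by charge the IAO charge.

Where do the two breaking bonds stand at the start of the stretch? The calculation gives the answer for both: at 1% of the stretch of the path in which the bonds change the electronic energy at B3LYP-D3(BJ)/def2-SVP in the gas phase is 8.4 kcal/mol above the minimum at the reactant end of the path, with C7-N9 at 1.36 Å (bond order 1.34), N5-N1 at 1.43 Å (1.19).

The next thing to know is which of the two ring bonds gives way, and when. According to the calculation, N5-N1 reaches half of its change at 32% of the stretch of the path in which the bonds change, while C7-N9 reaches half of its change at 57% of that stretch. On the sequence: the blind forecast that N5-N1 would change before C7-N9 along the path holds: along the path N5-N1 changes before C7-N9.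

Does the ring open in separate episodes? On that question, the forecast that the path would run in one stage holds: along the path the bonds change in one stage.

Now the top of the path, where both lengths and both bond orders deserve a look. In the calculation, at 63% of the stretch of the path in which the bonds change the electronic energy at B3LYP-D3(BJ)/def2-SVP in the gas phase is 45.8 kcal/mol above the minimum at the reactant end of the path, with C7-N9 at 1.80 Å (bond order 0.53), N5-N1 at 2.22 Å (0.30). As for the position of this point, the blind forecast that the transition state would be late holds: judged by how far the bond changes have come, the transition state is late.

How high is the climb, then? The calculation gives a barrier of 45.8 kcal/mol in electronic energy above the minimum at the reactant end of the path at B3LYP-D3(BJ)/def2-SVP in the gas phase. How far should one model be trusted? On the same geometries a second one gives a barrier of 52.8 kcal/mol in electronic energy above the minimum at the reactant end of the path at ωB97M-V/def2-TZVP//B3LYP-D3(BJ)/def2-SVP in the gas phase. On the height, the blind forecast of 45.0 kcal/mol for the barrier in electronic energy above the minimum at the reactant end of the path at B3LYP-D3(BJ)/def2-SVP in the gas phase came out 0.8 kcal/mol too low, which counts as a hit.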